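Somebody who sees only this step has the structures, the bonds that change, the level and the medium. The numbers of the calculation stay out of view. The reaction as drawn is `C[CH2:1]C.C[CH:5](CO)[CH:9]=O>>C[CH2:5]CO.C[CH:1](C)[CH:9]=O`.

Which atoms move? Partner A is `C[CH2:1]C`, which bears C1 and H1, and partner B is `C[CH:5]([CH:9]=O)CO`, which bears C5 and C9. The bonds C1-H1 and C9-C5 break, while C5-H1 and C1-C9 form. H1 passes from C1 to C5, and the aldehyde carbon C9 passes from C5 to C1. The reacting atoms C1, H1, C5 and C9 form a ring of four atoms.

How hard should this exchange be? The forecaster pictured a closed-shell swap of a hydrogen and a formyl group between two saturated carbons. It reasoned that the migrating hydrogen would have to bridge two carbons with a poorly directed bond. It also reasoned that the bond to C9 would stretch far before the new bond to C1 gained much overlap. The forecaster inferred its barrier above the complex from these two burdens.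

Where on the path should the crossing lie? The forecaster reasoned that the exchange would be close to thermoneutral, with one bond to the carbonyl carbon traded for another of the same kind. It argued that both reacting carbons would have comparable secondary character, so neither side should be favoured. The transition state should then sit in the middle of the path.

What lengths should go with that? The forecaster expected the hydrogen to stand roughly midway between C1 and C5. It expected the carbon-carbon bonds to stretch much more than the hydrogen bridge, since they should break more readily over a long range.

Now the optimised structure, beginning with the hydrogen. The C1-H1 bond shows a C1-H1 distance of 1.10 Å at the reactant end of the path and a C1-H1 distance of 1.49 Å at the transition state. On the receiving carbon, the calculation has a C5-H1 distance of 1.11 Å at the product end of the path and a C5-H1 distance of 1.52 Å at the transition state. The forecast of 1.45 Å for C5-H1 was 0.07 Å too short, which counts as a hit.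

The carbon skeleton is the next question. For C1-C9, the computed structures have a C1-C9 distance of 1.51 Å at the product end of the path and a C1-C9 distance of 1.90 Å at the transition state. For C9-C5, they have a C9-C5 distance of 1.51 Å at the reactant end of the path and a C9-C5 distance of 1.92 Å at the transition state. The forecast of 2.15 Å for C9-C5 was 0.23 Å too long.

The bonds can also be followed by their electrons. Here by bond order is meant the Wiberg bond order in the IAO basis, by charge the IAO charge, at B3LYP-D3(BJ)/def2-SVP. How far has each bond come? C5-H1 stands at 22% of its change in bond order at the transition state, and C1-H1 stands at 77% of its change in bond order. C1-C9 stands at 49% of its change in bond order, and C9-C5 stands at 50% of its change in bond order. On average the four forming and breaking bonds stand at 50% of their change in bond order. The blind forecast that the transition state would be central holds: this is a central transition state.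

What moves in the crossing itself? The motion comes with a single imaginary frequency of 1432i cm-1. C5-H1 makes up 48% of the stretching of the four forming and breaking bonds in the imaginary mode, and C1-H1 makes up 49% of the stretching of the four forming and breaking bonds in the imaginary mode. Along the path the bonds change in one stage.

Where does the charge go? Partner A has given up 0.31 e of charge at the transition state, and partner B has taken up 0.31 e of charge at the transition state. On H1 the calculation has a charge of 0.10 e on H1 at the reactant end of the path and a charge of 0.27 e on H1 at the transition state. On C9 it has a charge of 0.27 e on C9 at the reactant end of the path and a charge of 0.16 e on C9 at the transition state.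

That leaves the question of cost. Barriers are counted from the complex of the two partners; unless something else is named they are given in electronic energy, in the gas phase, at ωB97M-V/def2-TZVP//B3LYP-D3(BJ)/def2-SVP. The two partners pay separately for their new shapes. The electronic distortion energy of partner B at B3LYP-D3(BJ)/def2-SVP in the gas phase, 44.1 kcal/mol, is larger than that of partner A, 39.1 kcal/mol. The 39.1 kcal/mol of electronic energy to distort partner A, the 44.1 kcal/mol of electronic energy to distort partner B and the electronic interaction energy of -7.0 kcal/mol between them add up to the barrier of 76.2 kcal/mol in electronic energy above the separated molecules at B3LYP-D3(BJ)/def2-SVP in the gas phase. From the complex, the calculation arrives at a barrier in electronic energy above the complex of the two partners at ωB97M-V/def2-TZVP//B3LYP-D3(BJ)/def2-SVP in the gas phase that comes to 82.6 kcal/mol. The blind forecast of 75.0 kcal/mol for the barrier in electronic energy above the complex of the two partners at ωB97M-V/def2-TZVP//B3LYP-D3(BJ)/def2-SVP in the gas phase was 7.6 kcal/mol too low.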